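`N#Cc1cccc([C@H:4]([O:9][CH:2]=[CH2:3])[CH:5]=[CH2:8])c1`

Note to self on the bonds to be made and broken. C3-C8 forms, joining the two methylene ends. O9-C4 breaks, which frees the benzylic carbon from the ether oxygen. The other four bonds of the reacting chain swap their character. C2-O9 rises to a double bond and C4-C5 rises to a double bond, while C3-C2 drops to a single bond and C5-C8 drops to a single bond.

The reactant is `N#Cc1cccc([C@H:4]([O:9][CH:2]=[CH2:3])[CH:5]=[CH2:8])c1`. In it C4 carries the cyanophenyl ring, the vinyl group made of C5 and C8, and the vinyloxy group made of O9, C2 and C3. The product is `N#Cc1cccc(/[CH:4]=[CH:5]/[CH2:8][CH2:3][CH:2]=[O:9])c1`, an aldehyde whose new alkene is attached directly to the aryl ring. Every change happens in the same step. At the saddle point the reacting atoms form a ring of six atoms, and its shape is a boat.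

The saddle point and the minima on both sides were optimised at B3LYP-D3(BJ)/def2-SVP; every other level here is a single point on those geometries. How high is the barrier at the geometry's own level, and what does each other level give for it?

Convention before any energy: barriers are counted from the reactant at its lowest located minimum; unless something else is named they are given in electronic energy, in the gas phase, at B3LYP-D3(BJ)/def2-SVP. For the climb from the reactant to the boat saddle point the calculation finds a 27.7 kcal/mol barrier in electronic energy above the reactant at its lowest located minimum at B3LYP-D3(BJ)/def2-SVP in the gas phase. Across the whole step it comes with a reaction energy of -21.3 kcal/mol in electronic energy between the separate, relaxed molecules of the two sides at B3LYP-D3(BJ)/def2-SVP in the gas phase.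

Now the same functional name with the other basis set. The single points yield a 26.2 kcal/mol barrier in electronic energy above the reactant at its lowest located minimum at B3LYP-D3(BJ)/6-31G(d)//B3LYP-D3(BJ)/def2-SVP in the gas phase. As a shift, in electronic energy in the gas phase, the change from B3LYP-D3(BJ)/def2-SVP to B3LYP-D3(BJ)/6-31G(d)//B3LYP-D3(BJ)/def2-SVP lowers the barrier, counted from the reactant at its lowest located minimum, by 1.5 kcal/mol. The step as a whole has a reaction energy of -22.4 kcal/mol in electronic energy between the separate, relaxed molecules of the two sides at B3LYP-D3(BJ)/6-31G(d)//B3LYP-D3(BJ)/def2-SVP in the gas phase.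

Next, the original basis set name with another functional name. Here the result is a 31.9 kcal/mol barrier in electronic energy above the reactant at its lowest located minimum at PBE0-D3(BJ)/def2-SVP//B3LYP-D3(BJ)/def2-SVP in the gas phase. Against the geometry's own level, in electronic energy in the gas phase, the change from B3LYP-D3(BJ)/def2-SVP to PBE0-D3(BJ)/def2-SVP//B3LYP-D3(BJ)/def2-SVP raises the barrier, counted from the reactant at its lowest located minimum, by 4.2 kcal/mol. Between the two sides I note a reaction energy of -22.5 kcal/mol in electronic energy between the separate, relaxed molecules of the two sides at PBE0-D3(BJ)/def2-SVP//B3LYP-D3(BJ)/def2-SVP in the gas phase.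

Finally the level where both parts of the name differ. The step is given a 33.7 kcal/mol barrier in electronic energy above the reactant at its lowest located minimum at ωB97X-D/6-311+G(d,p)//B3LYP-D3(BJ)/def2-SVP in the gas phase. It is paired with a reaction energy of -22.0 kcal/mol in electronic energy between the separate, relaxed molecules of the two sides at ωB97X-D/6-311+G(d,p)//B3LYP-D3(BJ)/def2-SVP in the gas phase. For the shift, in electronic energy in the gas phase, the change from B3LYP-D3(BJ)/def2-SVP to ωB97X-D/6-311+G(d,p)//B3LYP-D3(BJ)/def2-SVP raises the barrier, counted from the reactant at its lowest located minimum, by 6.0 kcal/mol.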